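`C[N+:3](=[CH2:2])[CH2-:1].c1ccc(C[C:7]#[CH:6])nc1`

Trust the drawing for now and nothing besides. N3 carries a methyl group and two methylene ends, C1 and C2. C2 is drawn with a double bond to the positively charged N3, and C1 is drawn with a single bond to N3 and a negative charge. In the other molecule, C6 is the terminal carbon of the alkyne and bears its hydrogen, while C7 carries a methylene link that leads to a pyridine ring, joined there at the carbon next to the ring nitrogen.

The reaction as drawn is `C[N+:3](=[CH2:2])[CH2-:1].c1ccc(C[C:7]#[CH:6])nc1>>C[N:3]1[CH2:2][CH:6]=[C:7](Cc2ccccn2)[CH2:1]1`. As drawn, from left to right, this step is a 1,3-dipolar cycloaddition of an azomethine ylide to an alkyne.

The drawing demands two new bonds, C2-C6 and C1-C7. C2-N3 drops to a single bond, and C6-C7 is drawn triple on the left of the arrow and double on the right. The ring on the right holds five atoms: N3, C2, C6, C7 and C1. N3 keeps its methyl group there, C6 keeps its hydrogen, and C7 keeps the methylene link to the pyridine ring. The pyridine ring itself is drawn alike on both sides.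

The drawing stops there. Terms for any number come next: here the level is B3LYP-D3(BJ)/def2-SVP in the gas phase, energies are told in electronic energy and a barrier is measured from the complex of the two partners, save where something else is named. For the bonds, by bond order is meant the Wiberg bond order in the IAO basis.

How high is the climb from that complex to the transition state? The calculation finds a barrier that comes to 3.6 kcal/mol in electronic energy above the complex of the two partners at B3LYP-D3(BJ)/def2-SVP in the gas phase. Beside it stands a barrier that comes to 4.4 kcal/mol in electronic energy above the complex of the two partners at ωB97M-V/def2-TZVP//B3LYP-D3(BJ)/def2-SVP in the gas phase.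

Where on the path does that transition state lie? The transition state is reached at 25% of the stretch of the path in which the bonds change. How much of the change in C2-C6 and C1-C7 has been made there? The two forming bonds have made 18% of their change in bond order at the transition state, on average: by that measure (under 40% early, over 60% late) it is early; where it lies on the way, in per cent of the stretch, is another measure. Along the path the bonds change in one stage.

A sceptic checks the atoms themselves. How far apart do C2 and C6 stand, and C1 and C7, at the next point worth testing? At 50% of the stretch of the path in which the bonds change, the electronic energy at B3LYP-D3(BJ)/def2-SVP in the gas phase is 5.2 kcal/mol below the complex of the two partners, with C2-C6 at 2.23 Å (bond order 0.53), C1-C7 at 2.17 Å (0.53). And what of those same two pairs of atoms further along, with the energy beside them? At 98% of that stretch the energy is -67.3 kcal/mol, with C2-C6 at 1.64 Å (bond order 0.96), C1-C7 at 1.58 Å (0.96). At 98% of that stretch the path is not yet at its end: the energy there lies 12.0 kcal/mol above the minimum at the product end of the path. The step has a reaction energy that comes to -79.3 kcal/mol in electronic energy between the minima at the two ends of the path at B3LYP-D3(BJ)/def2-SVP in the gas phase.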